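In `CC(C)/[N:3]=[C:4](\C)[N-:1][N+:5]#[C:2]c1ccco1>>CC(C)[n:3]1[c:4](C)[n:1][n:5][c:2]1-c1ccco1`, the bond that has to be made is C2-N3, and none of the drawn bonds has to break. As drawn, from left to right, this step is a ring closure of an N-imidoyl nitrile imine to a 4H-1,2,4-triazole. On the left, C2 carries the furan ring and is triply bonded to N5, which bears the formal positive charge. N1, the neighbour of N5, bears the formal negative charge and is singly bonded to C4. C4 carries a methyl group and is doubly bonded to N3, and N3 carries the isopropyl group. Joining C2 to N3 closes a five-membered ring of C2, N5, N1, C4 and N3, and the two formal charges are gone on the right. In one drawing of that ring, N1-C4 rises to a double bond and C4-N3 drops to a single bond, while C2-N5 drops from a triple to a double bond.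

Several questions are open. How far apart are the two ring-closing atoms at the saddle point? How far has the new bond come there, and what is the state of the bonds around it? Does charge shift on the two atoms being joined?

The calculation has C2-N3 measuring 2.55 Å at the transition state, against C2-N3 measuring 1.39 Å at the product end of the path. By bond order is meant the Wiberg bond order in the IAO basis, by charge the IAO charge, at B3LYP-D3(BJ)/def2-SVP. On that scale, C2-N3 stands at 8% of its change in bond order at the transition state, with a bond order of 0.16 for C2-N3. Around the closing ring, the same structure shows a bond order of 1.10 for N1-C4, a bond order of 2.08 for C2-N5 and a bond order of 1.76 for C4-N3. Where, then, does this point lie between reactant and product? The saddle point is early.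

Now the nitrogen end of the new bond: the calculation pairs N3 with a charge of -0.36 e at the reactant end of the path with N3 with a charge of -0.34 e at the transition state. The carbon end pairs C2 with a charge of 0.02 e at the reactant end of the path with C2 with a charge of 0.05 e at the transition state.

How high is the climb to the saddle point, and where does the step end? Unless the sentence names something else, read every energy as electronic energy at ωB97M-V/def2-TZVP on geometries from B3LYP-D3(BJ)/def2-SVP in the gas phase and every barrier as measured from the minimum at the reactant end of the path. The ring closure has a 2.3 kcal/mol barrier at ωB97M-V/def2-TZVP//B3LYP-D3(BJ)/def2-SVP in the gas phase, in electronic energy, above the minimum at the reactant end of the path. The step ends with a -63.6 kcal/mol reaction energy at ωB97M-V/def2-TZVP//B3LYP-D3(BJ)/def2-SVP in the gas phase, in electronic energy, between the minima at the two ends of the path.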